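`CCOC(=O)/[CH:1]=[S+:7]/[O-:9].CS[CH:6]=[CH2:3]`

Two bonds have to be made here, C1-C6 and O9-C3, and you can read them straight off the reaction as drawn: `CCOC(=O)/[CH:1]=[S+:7]/[O-:9].CS[CH:6]=[CH2:3]>>CCOC(=O)[C@@H:1]1[S:7][O:9][CH2:3][C@H:6]1SC`. Nothing in the drawing breaks outright; instead, C1-S7 drops to a single bond, and so does C6-C3.

Now look at which atom carries what. In the reactant on the left, C1 holds the ester group and one hydrogen, and it is double-bonded to S7, which has a positive formal charge and holds O9 with a negative one. In the alkene, C6 holds the methylthio group and C3 is the methylene end. So C1, with its ester group, meets the carbon with the methylthio group, while O9 meets the methylene end. The product has a five-membered ring with sulfur and oxygen side by side, and the formal charges are gone. The ester and methylthio groups stand on neighbouring ring carbons, C1 and C6, each of which still holds one hydrogen. C3 ends up as a ring methylene between O9 and C6. We take the exo path, with methylthio as the reference group on the alkene.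

As drawn, from left to right, this step is a 1,3-dipolar cycloaddition of a sulfine (a thiocarbonyl oxide) to an alkene. This sulfine has two forms, and this step starts from the one with the larger group on carbon across from the oxygen; its barrier and reaction energy count from that form alone.

Two conventions come in here, so that you can read what is coming. Take this as the rule from now on: unless the sentence names something else, read every energy as electronic energy at B3LYP-D3(BJ)/def2-SVP in the gas phase and every barrier as measured from the complex of the two partners. Keep in mind too that the bond orders are of Wiberg's kind, in the IAO basis and the charges are IAO charges. Along the path the bonds change in one stage.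

Now go along the path from the reactant end, and keep your eyes on the two new bonds. Watch C1 and C6, and O9 and C3: at 23% of the stretch of the path in which the bonds change, the electronic energy at B3LYP-D3(BJ)/def2-SVP in the gas phase is 15.1 kcal/mol above the complex of the two partners, with C1-C6 at 2.59 Å (bond order 0.13), O9-C3 at 2.19 Å (0.19).

Where does the transition state lie? The transition state comes at 43% of the stretch of the path in which the bonds change.

How high does it stand? The calculation gives a barrier that comes to 19.3 kcal/mol above the complex of the two partners, in electronic energy at B3LYP-D3(BJ)/def2-SVP in the gas phase. Beside it stands a barrier that comes to 28.4 kcal/mol above the complex of the two partners, in electronic energy at ωB97M-V/def2-TZVP//B3LYP-D3(BJ)/def2-SVP in the gas phase.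

How far have the two new bonds come at that point? The two forming bonds have made 38% of their change in bond order at the transition state, on average: by that measure (under 40% early, over 60% late) it is early; where it lies on the way, in per cent of the stretch, is another measure.

Now look again at C1-C6 and O9-C3: at 49% of the stretch of the path in which the bonds change, the electronic energy at B3LYP-D3(BJ)/def2-SVP in the gas phase is 18.6 kcal/mol above the complex of the two partners, with C1-C6 at 2.35 Å (bond order 0.39), O9-C3 at 1.87 Å (0.56).

The path goes on beyond the point at 49% of that stretch: the energy there is still 50.6 kcal/mol above the minimum at the product end of the path. The whole path has a -32.0 kcal/mol reaction energy between the minima at the two ends of the path, in electronic energy at B3LYP-D3(BJ)/def2-SVP in the gas phase.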